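`CC[O:1][C@@:7]1(COC(C)(C)C)[N:5]=[N:6]1>>CC[O:1][C:7]COC(C)(C)C.[N:5]#[N:6]`

`CCOC(=O)C[C@:7]1([O:1]CC)[N:5]=[N:6]1>>CCOC(=O)C[C:7][O:1]CC.[N:5]#[N:6]`

Read from left to right, both reactions drawn here are of one class: each is a loss of dinitrogen from a diazirine to a carbene.

Same in both: a three-membered ring of C7, N5 and N6, with N5 and N6 joined by a double bond, and an ethoxy group attached to C7 through O1. C7 is the ring's one carbon and has four bonds: two into the ring, one to O1, and one to the methylene carbon of the side chain. The bond changes are also shared. C7-N5 breaks and C7-N6 breaks in the same step, and no new bond forms between atoms that were apart. N5-N6 rises from a double bond to a triple bond as drawn. The one thing that differs is the group on that methylene carbon. In the tert-butoxy member it is a tert-butoxy group, attached through its oxygen. In the ethoxycarbonyl member it is an ethoxycarbonyl group, attached through its carbonyl carbon. Neither group sits on a reacting atom: the methylene carbon is next to C7, and the changed group is one atom further off. Products: dinitrogen, made of N5 and N6, and a carbene centred on C7, which keeps its bonds to O1 and the methylene carbon, with the side chain intact.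

All barriers here come from one level, B3LYP-D3(BJ)/def2-SVP, in the gas phase; at 1.0 kcal/mol or less a gap counts as too close to call; each structure is optimised at B3LYP-D3(BJ)/def2-SVP, and the harmonic frequencies are computed on it at the same level; both members' barriers are counted from the reactant at its lowest located minimum; zero-point-corrected means that the zero-point energy of the harmonic vibrations is added to the electronic energy. In electronic energy, the tert-butoxy member has a barrier of 25.6 kcal/mol and the ethoxycarbonyl member one of 27.0 kcal/mol: the two lie 1.4 kcal/mol apart, and the tert-butoxy member has the lower barrier. For the tert-butoxy member the barrier in the zero-point-corrected energy is 23.2 kcal/mol, for the ethoxycarbonyl member it is 25.3 kcal/mol; the tert-butoxy member's is the lower by 2.1 kcal/mol. With the change of the kind of energy the tert-butoxy member's barrier moves by -2.4 kcal/mol and the ethoxycarbonyl member's by -1.7 kcal/mol; the ethoxycarbonyl member's barrier less the tert-butoxy member's makes a gap of +1.4 kcal/mol before the change and of +2.1 kcal/mol after, a move of 0.7 kcal/mol. Among 102 counted pairs that 78 reactions of the class form, a gap moves by 0.1 kcal/mol in the median where a barrier moves by 2.3 kcal/mol (sizes alone), and by 0.2 kcal/mol or less in eight pairs of ten; counted over the 60 pairs whose gap is called in electronic energy: the same order in the zero-point-corrected energy in 58, the other order in none, too close to call in 2; the count takes in this pair too. Turning to a further pair of the class, the gap in the zero-point-corrected energy is usually found within 0.2 kcal/mol of the gap in electronic energy; the barriers themselves move at least twice as far: 2.3 kcal/mol in the median against 0.1 kcal/mol; these numbers leave aside how near the harmonic treatment comes to the truth. This pair's own move of the gap, 0.7 kcal/mol, lies beyond the 0.2 kcal/mol that covers eight cases of ten; the pair's order holds: the tert-butoxy member has the lower barrier in electronic energy and in the zero-point-corrected energy.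

How often such an estimate holds was counted on some computed cases of the class; for further cases it may hold less often.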